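`C[C:8](=[CH2:1])[C:5](C)=[O:4].C1[CH:3]=[CH:2]1`

Let us start with the ring of six reacting atoms at the saddle point: C1, C8, C5, O4 from the enone, then C2 and C3 from the cyclopropene. We draw the enone as `C[C:8](=[CH2:1])[C:5](C)=[O:4]` and its partner as `C1[CH:3]=[CH:2]1`. C1 is the methylene end, C8 carries a methyl group, C5 carries the other methyl group and the oxygen O4. In the small ring, C2 and C3 are the two doubly bonded carbons, bridged by a methylene group.

Now we read the bonds. C1-C3 forms and O4-C2 forms. C1-C8 drops to a single bond, C5-O4 drops to a single bond, C3-C2 drops to a single bond, and C8-C5 rises to a double bond. The product is `C[C:8]1=[C:5](C)[O:4][C@@H:2]2C[C@@H:3]2[CH2:1]1`, in which the three-membered ring is kept and shares the C2-C3 edge with the new oxygen-containing ring. The approach we have located is the exo one.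

All structures on our board, the saddle point and the minima on both sides of it, were optimised at B3LYP-D3(BJ)/def2-SVP; any other level enters as a single point on those structures. Here we fix our convention: energies are given in electronic energy at B3LYP-D3(BJ)/def2-SVP in the gas phase, unless something else is named, and a barrier is counted from the separated molecules.

What is open? How high is the barrier, and by how much does the number differ when we go to each other level?

We take the shifts level by level, beginning with the same functional in another basis set: set against B3LYP-D3(BJ)/def2-SVP, B3LYP-D3(BJ)/6-31G(d)//B3LYP-D3(BJ)/def2-SVP moves the barrier, counted from the separated molecules, by 0.4 kcal/mol, which counts as about the same, both in electronic energy in the gas phase. Next on our list, set against B3LYP-D3(BJ)/def2-SVP, PBE0-D3(BJ)/def2-TZVP//B3LYP-D3(BJ)/def2-SVP raises the barrier, counted from the separated molecules, by 1.3 kcal/mol, both in electronic energy in the gas phase. Then, set against B3LYP-D3(BJ)/def2-SVP, M06-2X/6-311+G(d,p)//B3LYP-D3(BJ)/def2-SVP raises the barrier, counted from the separated molecules, by 6.2 kcal/mol, both in electronic energy in the gas phase. The last functional appears with two basis sets. For one of them, set against B3LYP-D3(BJ)/def2-SVP, ωB97X-D/6-311+G(d,p)//B3LYP-D3(BJ)/def2-SVP raises the barrier, counted from the separated molecules, by 6.8 kcal/mol, both in electronic energy in the gas phase. For the other, set against B3LYP-D3(BJ)/def2-SVP, ωB97X-D/def2-TZVP//B3LYP-D3(BJ)/def2-SVP raises the barrier, counted from the separated molecules, by 7.8 kcal/mol, both in electronic energy in the gas phase.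

Now the barriers themselves, in the same order. At the geometry's own level the calculation gives a barrier of 11.6 kcal/mol in electronic energy above the separated molecules at B3LYP-D3(BJ)/def2-SVP in the gas phase. Beside it we write a barrier of 11.2 kcal/mol in electronic energy above the separated molecules at B3LYP-D3(BJ)/6-31G(d)//B3LYP-D3(BJ)/def2-SVP in the gas phase. The third entry on the board is a barrier of 12.9 kcal/mol in electronic energy above the separated molecules at PBE0-D3(BJ)/def2-TZVP//B3LYP-D3(BJ)/def2-SVP in the gas phase. After that we have a barrier of 17.9 kcal/mol in electronic energy above the separated molecules at M06-2X/6-311+G(d,p)//B3LYP-D3(BJ)/def2-SVP in the gas phase. The remaining pair of entries is a barrier of 18.4 kcal/mol in electronic energy above the separated molecules at ωB97X-D/6-311+G(d,p)//B3LYP-D3(BJ)/def2-SVP in the gas phase and a barrier of 19.4 kcal/mol in electronic energy above the separated molecules at ωB97X-D/def2-TZVP//B3LYP-D3(BJ)/def2-SVP in the gas phase.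

And what does the step release overall? For the geometry's own level we find a reaction energy in electronic energy between the separate, relaxed molecules of the two sides at B3LYP-D3(BJ)/def2-SVP in the gas phase that comes to -53.2 kcal/mol. With the other basis set we obtain a reaction energy in electronic energy between the separate, relaxed molecules of the two sides at B3LYP-D3(BJ)/6-31G(d)//B3LYP-D3(BJ)/def2-SVP in the gas phase that comes to -52.7 kcal/mol. Then comes a reaction energy in electronic energy between the separate, relaxed molecules of the two sides at PBE0-D3(BJ)/def2-TZVP//B3LYP-D3(BJ)/def2-SVP in the gas phase that comes to -56.8 kcal/mol. The fourth line is a reaction energy in electronic energy between the separate, relaxed molecules of the two sides at M06-2X/6-311+G(d,p)//B3LYP-D3(BJ)/def2-SVP in the gas phase that comes to -51.0 kcal/mol. We close the column with a reaction energy in electronic energy between the separate, relaxed molecules of the two sides at ωB97X-D/6-311+G(d,p)//B3LYP-D3(BJ)/def2-SVP in the gas phase that comes to -51.3 kcal/mol and a reaction energy in electronic energy between the separate, relaxed molecules of the two sides at ωB97X-D/def2-TZVP//B3LYP-D3(BJ)/def2-SVP in the gas phase that comes to -51.5 kcal/mol.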